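Which bonds have to be made and broken in `O=[C:2]=[CH2:4].FC(F)[C:5]#[CH:9]>>O=[C:2]1[CH2:4][CH:9]=[C:5]1C(F)F`? The step drawn here, read from left to right, is a [2+2] cycloaddition of a ketene with an alkyne to a cyclobutenone. Note to self, left side first: two molecules. In the ketene, C2 is the central carbon, double-bonded to the oxygen and to C4, the methylene end. The alkyne is terminal, with a triple bond C5-C9: C9 carries the one hydrogen and C5 carries the difluoromethyl group. The right side is one molecule, a four-membered ring with C2 as its carbonyl carbon. The new bonds are C4-C9 and C2-C5: the methylene end joins the hydrogen-bearing alkyne carbon, and the carbonyl carbon joins the carbon with the difluoromethyl group. Nothing is severed outright: any two atoms bonded on the left are still bonded on the right. C2-C4 drops to a single bond. C5-C9 is drawn double on the right, the one carbon-carbon double bond of the ring. Geometries, harmonic frequencies and energies are all computed at B3LYP-D3(BJ)/def2-SVP in the gas phase; each reaction energy is the difference between the separate, relaxed molecules of the two sides: what the product side has, less what the reactant side has; throughout this class two molecules become one. The correction of this step is +5.2 kcal/mol: its reaction energy is -44.0 kcal/mol in electronic energy and -38.8 kcal/mol with zero-point energy. The correction is a change in zero-point energy, the energy that every vibration keeps even at absolute zero: one molecule made from two has more vibrations than the two had together. Whatever the class, over 30,156 computed steps in which two molecules become one, the largest with 28 non-hydrogen atoms, the median correction is +4.5 kcal/mol, four in five from +3.4 kcal/mol to +5.6 kcal/mol; so the rule by the count of molecules reads, for a step of no known class: its electronic reaction energy plus 4.5 kcal/mol, with 1.1 kcal/mol as the margin. That margin comes from the classes counted, most of them cycloadditions, and holds less often outside them. For the 108 steps counted in this class alone the correction has a median of +3.9 kcal/mol and spans +3.4 kcal/mol to +5.1 kcal/mol in four cases of five; this step lies over that range. With the class known, add 3.9 kcal/mol to a further step's electronic reaction energy to get the one with zero-point energy, with a margin of 1.2 kcal/mol, that range's farthest reach from its median, which covers at least four in five of the counted steps; what the margin covers is the correction's spread, not the error of a reaction energy. Worked on this step, the rule by the count of molecules gives -39.5 kcal/mol; the calculation has -38.8 kcal/mol; the two lie 0.7 kcal/mol apart, inside the count's margin of 1.1 kcal/mol. The class's rule on this step: -44.0 kcal/mol plus 3.9 kcal/mol gives -40.1 kcal/mol, which lies 1.3 kcal/mol from the computed -38.8 kcal/mol, outside the class's margin of 1.2 kcal/mol; on this step the rule by the count of molecules is the closer of the two.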